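Notes on one step, straight from the drawing: `Fc1cc(F)cc([CH2:5][OH:8])c1.C1CC1[N:3]=[CH2:2]>>Fc1cc(F)cc([CH:5]=[O:8])c1.C1CC1[NH:3][CH3:2]`. In the alcohol on the left, C5 carries the hydroxyl oxygen O8, two hydrogens, one of them H5, and a benzene ring with two fluorines, both meta to C5. H8 is bonded to O8. In the other molecule, C2 is a terminal methylene carbon with a double bond to N3, and N3 carries a cyclopropyl group. Nothing in the drawing touches the fluorinated ring or the cyclopropyl group. As drawn, from left to right, this step is an uncatalysed transfer of two hydrogens from an alcohol to an imine.

The bookkeeping comes straight off the two sides. H5 moves from C5 to C2 and H8 moves from O8 to N3, so H5-C5 breaks, O8-H8 breaks, H5-C2 forms and H8-N3 forms. C5-O8 rises to a double bond, which gives the aldehyde `O=Cc1cc(F)cc(F)c1`, and C2-N3 drops to a single bond, which gives the amine `[CH3:2][NH:3]C1CC1`, with C2 now a methyl carbon.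

So what is open? How high is the saddle point above the two separated molecules? What happens to that number when the kind of energy changes while the saddle point itself stays put? How far does it move when other levels are applied to the same geometries? And where does the step end up?

A note to self before any number: unless the sentence names something else, read every energy as electronic energy at ωB97M-V/def2-TZVP on geometries from B3LYP-D3(BJ)/def2-SVP in the gas phase and every barrier as measured from the separated molecules. The calculation finds a barrier of 27.6 kcal/mol at ωB97M-V/def2-TZVP//B3LYP-D3(BJ)/def2-SVP in the gas phase, in electronic energy, above the separated molecules.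

Now the kinds of energy, one at a time, starting from that bare electronic energy. Zero-point energy comes next, and the step has a barrier of 25.2 kcal/mol at ωB97M-V/def2-TZVP//B3LYP-D3(BJ)/def2-SVP in the gas phase, in electronic energy with zero-point energy, above the separated molecules. As a shift, the barrier, counted from the separated molecules, falls by 2.4 kcal/mol when electronic energy with zero-point energy takes the place of electronic energy at B3LYP-D3(BJ)/def2-SVP in the gas phase. Enthalpy is the next kind, and the saddle point carries a barrier of 24.6 kcal/mol at ωB97M-V/def2-TZVP//B3LYP-D3(BJ)/def2-SVP in the gas phase, in enthalpy, above the separated molecules. Then free energy, where the step comes out with a barrier of 37.1 kcal/mol at ωB97M-V/def2-TZVP//B3LYP-D3(BJ)/def2-SVP in the gas phase, in free energy (harmonic, 1 atm), above the separated molecules. As a shift, the barrier, counted from the separated molecules, rises by 9.5 kcal/mol when free energy (harmonic, 1 atm) takes the place of electronic energy at B3LYP-D3(BJ)/def2-SVP in the gas phase. Treating the low modes after Grimme gives a barrier of 38.7 kcal/mol at ωB97M-V/def2-TZVP//B3LYP-D3(BJ)/def2-SVP in the gas phase, in free energy (low modes after Grimme, 1 atm), above the separated molecules.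

The standard state of a free energy for dissolved species is the reference concentration at which each species is taken to be present. Switching the standard state in the harmonic treatment gives a barrier of 35.2 kcal/mol at ωB97M-V/def2-TZVP//B3LYP-D3(BJ)/def2-SVP in the gas phase, in free energy (harmonic, 1 M), above the separated molecules. The same switch with the Grimme treatment gives a barrier of 36.8 kcal/mol at ωB97M-V/def2-TZVP//B3LYP-D3(BJ)/def2-SVP in the gas phase, in free energy (low modes after Grimme, 1 M), above the separated molecules.

Next, the same geometries under other levels. One set of structures, the saddle point and the minima on both sides as optimised at B3LYP-D3(BJ)/def2-SVP, gives a barrier in electronic energy above the separated molecules in the gas phase of 17.1 kcal/mol at B3LYP-D3(BJ)/def2-SVP, 19.0 kcal/mol at B3LYP-D3(BJ)/6-31G(d), 25.0 kcal/mol at ωB97X-D/6-311+G(d,p) and 27.6 kcal/mol at ωB97M-V/def2-TZVP. Measured against the level of the geometries, going from B3LYP-D3(BJ)/def2-SVP to B3LYP-D3(BJ)/6-31G(d)//B3LYP-D3(BJ)/def2-SVP, in electronic energy in the gas phase, raises the barrier, counted from the separated molecules, by 1.9 kcal/mol. For the other functional, going from B3LYP-D3(BJ)/def2-SVP to ωB97X-D/6-311+G(d,p)//B3LYP-D3(BJ)/def2-SVP, in electronic energy in the gas phase, raises the barrier, counted from the separated molecules, by 7.9 kcal/mol.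

Last, where the step leads. The step has a reaction energy of -2.4 kcal/mol at ωB97M-V/def2-TZVP//B3LYP-D3(BJ)/def2-SVP in the gas phase, in electronic energy, between the minima at the two ends of the path. The path shows a reaction energy of -2.5 kcal/mol at B3LYP-D3(BJ)/def2-SVP in the gas phase, in electronic energy, between the minima at the two ends of the path.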